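`C=[C:7]1[C-:3](N)[C@@H:8](C)[N@@H+:2]1N`

An amino group stands on C3, a methyl group and one hydrogen on C8, an amino group and one hydrogen on N2, and next to these atoms C7 carries a methylene group: `C=[C:7]1[C-:3](N)[C@@H:8](C)[N@@H+:2]1N>>C=[C:7](/[C:3](N)=[CH:8]\C)[NH:2]N`. What changes in this step is this: a carbon-nitrogen bond breaks and a carbon-carbon single bond becomes a double bond; the class of this step holds steps that start from one molecule, taken from a public data set and computed anew, that share one pattern of such changes with it. The sorting looks at the changing bonds and at which of them share an atom, at nothing beyond in the molecule; the members hold up to 10 non-hydrogen atoms.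

What is the starting molecule? It is a four-membered ring closed from C7, C3, C8 and N2, neutral overall, with a formal negative charge on C3 and a formal positive charge on N2. C8 is bonded to both charged atoms, and C7, bonded to C3 and to N2, holds its methylene group by a double bond outside the ring.

Which bonds change between these labelled atoms? N2-C8 breaks, and with it the ring is lost. C3-C8 rises to a double bond.

What is new in the product? It is an open chain, uncharged at every atom. C3 now bears its amino group on the new double bond to C8, and C8 bears the methyl group and the hydrogen on that same double bond. N2 is now a neutral nitrogen, bonded to C7, to its hydrogen and to its amino group. The methylene double bond at C7 now stands next to the new double bond.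

The geometries come from B3LYP-D3(BJ)/def2-SVP; the barriers, electronic energies in the gas phase, count from the minimum at the reactant end of the path. 10.3 kcal/mol at B3LYP-D3(BJ)/def2-SVP, 12.7 kcal/mol at ωB97M-V/def2-TZVP: this step's barrier moves by +2.4 kcal/mol between the two. Among the 87 steps of its class computed alike the median move is +2.2 kcal/mol; between +0.6 kcal/mol and +4.3 kcal/mol lie eight of ten: this step lies inside that span. To estimate the barrier at ωB97M-V/def2-TZVP of a next step computed alike, take its barrier at B3LYP-D3(BJ)/def2-SVP, add the median of the class and keep 2.1 kcal/mol as allowance; eight of ten or more of the counted steps lay inside. If nothing is added, this step's barrier at B3LYP-D3(BJ)/def2-SVP is 2.4 kcal/mol off the one at ωB97M-V/def2-TZVP; with the median added the sum reads 12.5 kcal/mol and misses by 0.2 kcal/mol: within the allowance. This step belongs to the 87 steps counted.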